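`COC(=O)[N-:8][N+:7](C)=[CH2:6].FC(F)(F)[C:3]#[CH:9]>>COC(=O)[N:8]1[N:7](C)[CH2:6][C:3](C(F)(F)F)=[CH:9]1`

`COC(=O)[N-:8][N+:7](C)=[CH2:6].CC[C:3]#[CH:9]>>CC[C:3]1=[CH:9][N:8](C(=O)OC)[N:7](C)[CH2:6]1`

The two reactions shown share their class: either one, taken from left to right as drawn, is a 1,3-dipolar cycloaddition of an azomethine imine to an alkyne.

One group is changed between the two reactions: the trifluoromethyl member has a trifluoromethyl group on C3, and the ethyl member has an ethyl group there. On the left-hand side of each stand two molecules. One is the azomethine imine, shared by both members: a methylene end, C6, is double-bonded to N7, which carries a methyl group and the positive charge, and N7 is bonded to N8, which carries the negative charge and a methoxycarbonyl group. The other is a terminal alkyne, with C3 triple-bonded to C9 and a hydrogen on C9. On the right-hand side of each stands one molecule with a five-membered ring of two nitrogens and three carbons. In both members, the new bonds are C6-C3 and N8-C9; C6-N7 drops to a single bond, C3-C9 drops to a double bond, and the two formal charges are gone. No bond is lost outright. The changed group sits directly on an atom whose bonds change, C3: an alkyne carbon on the left-hand side, a ring carbon on the right-hand side.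

Either member's reaction energy is a difference between the separate, relaxed molecules of the two sides: right-hand side less left-hand side; lower means more negative or less positive, and a lower member is named only where the two differ by more than 1.0 kcal/mol; only the medium changes; the reaction energies stay electronic and at B3LYP-D3(BJ)/def2-SVP; reactants and products keep their gas-phase structures, and the solvent model is applied to these in a single-point calculation.

For the reaction energy in the gas phase the calculation returns -77.0 kcal/mol for the trifluoromethyl member and -67.8 kcal/mol for the ethyl member: the trifluoromethyl member is lower in reaction energy by 9.2 kcal/mol.

In a conductor-like polarizable continuum model of toluene the trifluoromethyl member shows a reaction energy of -74.1 kcal/mol, the ethyl member one of -64.5 kcal/mol, so that the trifluoromethyl member lies 9.6 kcal/mol lower.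

Run the ethyl member's reaction forwards and the trifluoromethyl member's backwards, on paper: the energy of that exchange is the ethyl member's reaction energy less the trifluoromethyl member's.

The shifts from the gas phase to the conductor-like model of toluene are +2.9 kcal/mol (the trifluoromethyl member) and +3.3 kcal/mol (the ethyl member); the difference between the two changes by 0.4 kcal/mol, from +9.2 kcal/mol to +9.6 kcal/mol.

The count for this class covers 263 pairs built from 257 reactions: the median sizes are 3.1 kcal/mol for the shift of a reaction energy and 0.3 kcal/mol for the change of a difference; in eight pairs out of ten the change stays at 0.7 kcal/mol or less; for the 197 pairs that can be ranked in the gas phase, the ranking in the conductor-like model of toluene is the same in 191, reversed in none and too close to call in 6; this pair is one of the pairs counted for the class.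

For a pair of the class that was not counted, take the difference as it stands in the gas phase and use that value in the conductor-like model of toluene: eight pairs out of ten stay within 0.7 kcal/mol; the lower member stays the lower in 191 of 197 pairs that can be ranked; for a single reaction energy the median shift is 3.1 kcal/mol: at least twice a difference's 0.3 kcal/mol; the counts compare one setting with the other and give no verdict on the continuum model.

For this pair the rule is off by 0.4 kcal/mol, a miss within the 0.7 kcal/mol that covers eight pairs in ten; and the trifluoromethyl member keeps the lower reaction energy from the gas phase to the conductor-like model of toluene.

How often such an estimate holds was counted on some computed cases of the class; for further cases it may hold less often.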